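`CC[N+:1](=[CH2:2])[O-:7].[CH:8]#[CH:5]`

The single change between these two reactions is the group on N1: an ethyl group in `C=[N+]([O-])CC`, a phenyl group in `C=[N+]([O-])c1ccccc1`. The partner in both cases is `C#C`. With the reacting atoms labelled, the ethyl member is drawn as `CC[N+:1](=[CH2:2])[O-:7].[CH:8]#[CH:5]>>CC[N:1]1[CH2:2][CH:8]=[CH:5][O:7]1`, and the phenyl member as `c1ccc([N+:1](=[CH2:2])[O-:7])cc1.[CH:8]#[CH:5]>>c1ccc([N:1]2[CH2:2][CH:8]=[CH:5][O:7]2)cc1`.

Reading the drawings, two bonds form, C2-C8 and O7-C5, and these close a ring of five atoms: N1, C2, C8, C5 and O7. C2-N1 drops to a single bond, and C5-C8 drops from a triple to a double bond. The products are `CC[N:1]1[CH2:2][CH:8]=[CH:5][O:7]1` and `[CH:8]1=[CH:5][O:7][N:1](c2ccccc2)[CH2:2]1`, each with the varied group still on N1. That nitrogen gains no new bond of its own. It is bonded to C2 and to O7, and each of those two atoms gains one. The varied group therefore stands on an atom next to both ends of the reacting unit, and on neither forming bond. In the ethyl member N1 carries a methylene carbon, in the phenyl member a ring carbon.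

This leaves several questions open. What does the exchange of one group for the other do to the barrier? Where do the two new bonds stand at each transition state? Does the change reach one of them and spare the other?

Here the level is ωB97M-V/def2-TZVP//B3LYP-D3(BJ)/def2-SVP in the gas phase, energies are told in electronic energy and a barrier is measured from the separated molecules, save where something else is named. On the barrier, the calculation finds that going from the ethyl member to the phenyl member lowers the barrier in electronic energy above the separated molecules at ωB97M-V/def2-TZVP//B3LYP-D3(BJ)/def2-SVP in the gas phase by 3.3 kcal/mol, from 13.5 kcal/mol to 10.2 kcal/mol. For comparison, the barrier in electronic energy above the separated molecules at B3LYP-D3(BJ)/def2-SVP in the gas phase for the ethyl member, 8.6 kcal/mol, is higher than that for the phenyl member, 5.2 kcal/mol.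

Now the transition states themselves, where bond orders are Wiberg bond orders in the IAO basis, at B3LYP-D3(BJ)/def2-SVP. N1 is bonded to O7, and O7-C5 is the new bond on that side of the ring. In the optimised structures, O7-C5 at the transition state of the ethyl member, 2.12 Å, is shorter than that bond at the transition state of the phenyl member, 2.18 Å. On the other side N1 is bonded to C2, and the new bond there is C2-C8. For this carbon-carbon contact, C2-C8 at the transition state of the ethyl member, 2.17 Å, is shorter than that bond at the transition state of the phenyl member, 2.21 Å.

How far has each new bond come in the two members? The two members are about the same in the share of its change in bond order that C2-C8 has made and the share of its change in bond order that O7-C5 has made, all at the transition state. As for the place on the path, the transition state is early in both members.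

Where does the step end for each member? Computed for the two ring products, the reaction energy in electronic energy between the separate, relaxed molecules of the two sides at ωB97M-V/def2-TZVP//B3LYP-D3(BJ)/def2-SVP in the gas phase for the ethyl member, -51.1 kcal/mol, is higher than that for the phenyl member, -53.9 kcal/mol.

Does the O7-C5 distance at the transition state go along with the barrier in this pair?

In this pair the lower barrier in electronic energy above the separated molecules at ωB97M-V/def2-TZVP//B3LYP-D3(BJ)/def2-SVP in the gas phase goes with the longer O7-C5 distance at the transition state.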